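`S([C@H]1C(=O)NC(=O)S1)(c1ccc(cc1)O[CH2:7][C:5]1([CH3:4])[CH2:6][CH2:8][CH2:1][CH2:2][CH2:3]1)(=O)=O`

On C5 of a saturated carbon ring sit a methyl group, C4, and a methylene group, C7, whose oxygen leads to a benzene ring. Opposite that oxygen, the benzene ring carries a sulfonyl group, and this joins it to a ring of sulfur, nitrogen and carbon bearing carbonyl groups. The molecule is `S([C@H]1C(=O)NC(=O)S1)(c1ccc(cc1)O[CH2:7][C:5]1([CH3:4])[CH2:6][CH2:8][CH2:1][CH2:2][CH2:3]1)(=O)=O`. The motion is a cyclohexane ring leaving its chair. The atoms that fold are C5-C6-C8-C1-C2-C3, and C5 alone holds substituents, while C6, C8, C1, C2 and C3 carry hydrogens. OrbMol v2 (a neural network potential) yielded energies and coordinates. The drawing leaves several questions open. Which group on C5 stands axial in the starting chair, and is that chair the lower of the chairs? Into what shape does the ring fold, and how does its pucker change on the way? How large is the barrier, and where does the new minimum lie? The chair is the one in which C4 on C5 is equatorial and C7 on C5 is axial. Whether this chair is the lower of the two was not computed. The potential aims to copy ωB97M-V with def2-TZVPD. A chair lies at the start and a twist-boat at the end. The ring's puckering amplitude goes from 0.53 Å in the chair to 0.58 Å at the saddle and to 0.77 Å in the twist-boat. Numbers mean gas-phase electronic energy, counted from the starting form. Leaving the chair takes a barrier of 8.7 kcal/mol. The path was traced from a single initial conformer. The second minimum sits 3.0 kcal/mol above the first. The barrier amounts to 5.7 kcal/mol for the reverse step. This is the first leg of a ring inversion; the way on to the other chair was not computed.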